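`COC(=O)[C:2]1=[C:6](C)[CH2:8][S@:4](=O)[O:3][CH2:1]1>>COC(=O)[C:2]([C:6](C)=[CH2:8])=[CH2:1].O=[S:4]=[O:3]`

`CCOC(=O)[C:2]1=[C:6](C)[CH2:8][S@@:4](=O)[O:3][CH2:1]1>>CCOC(=O)[C:2]([C:6](C)=[CH2:8])=[CH2:1].O=[S:4]=[O:3]`

Taken from left to right as drawn, each of the two reactions is a retro-hetero-Diels-Alder loss of sulfur dioxide from a sultine to a diene.

Both the methoxycarbonyl member and the ethoxycarbonyl member start from one molecule and end in two, and the atoms labelled C1, C2, C6, C8, S4 and O3 play identical parts in each. On the left-hand side these six atoms form the sultine ring, closed in the sequence C1, C2, C6, C8, S4, O3 and back to C1, with a double bond between C2 and C6 and a second oxygen on S4 outside the ring. On the right-hand side stand the diene, an open chain with methylene ends at C1 and C8, and sulfur dioxide, which holds S4, O3 and that second oxygen. The bonds C8-S4 and C1-O3 break, and the ring is gone. C8-C6 and C2-C1 each rise to a double bond, O3-S4 rises to a double bond, and C6-C2 drops to a single bond. The one changed group is the ester on C2: methoxycarbonyl in the methoxycarbonyl member, ethoxycarbonyl in the ethoxycarbonyl member. On the left-hand side it sits on a ring carbon, on the right-hand side on an inner carbon of the diene; on both sides that carbon is an atom whose bonds change. The difference itself, a methyl or an ethyl on the ester oxygen, lies further off.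

Reaction energies are ranked with their signs, the more negative being the lower, and not ranked at 1.0 kcal/mol or less apart; right-hand side less left-hand side, taken between the separate, relaxed molecules of the two sides: that is either member's reaction energy; the four reaction energies are electronic energies, computed at B3LYP-D3(BJ)/def2-SVP; the same structures, those optimised in the gas phase, are used in both media.

For the reaction energy in the gas phase the calculation returns 16.9 kcal/mol for the methoxycarbonyl member and 18.9 kcal/mol for the ethoxycarbonyl member; the methoxycarbonyl member's reaction energy is the lower of the two, by 2.0 kcal/mol.

In a conductor-like polarizable continuum model of acetonitrile the methoxycarbonyl member shows a reaction energy of 17.7 kcal/mol, the ethoxycarbonyl member one of 19.5 kcal/mol; the difference comes to 1.8 kcal/mol, and the lower value belongs to the methoxycarbonyl member.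

The ethoxycarbonyl member's reaction energy less the methoxycarbonyl member's equals the energy of an exchange on paper, in which the ethoxycarbonyl member's reaction runs forwards and the methoxycarbonyl member's backwards.

As the medium changes, the methoxycarbonyl member's reaction energy shifts by +0.8 kcal/mol, the ethoxycarbonyl member's by +0.6 kcal/mol: the difference goes from +2.0 kcal/mol to +1.8 kcal/mol, a change of 0.2 kcal/mol.

In this class, where 306 pairs of 266 reactions are counted, a pair's difference changes by a median of 0.3 kcal/mol, against 0.6 kcal/mol for a reaction energy alone, both as sizes; in eight pairs out of ten the change is 0.7 kcal/mol or less; a lower member is named in the gas phase in 159 pairs; in the conductor-like model of acetonitrile that member stays lower in 140, gives way in none, and the call is too close in 19; the pairs counted for the class include this pair.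

Looking ahead to the next pair of this class, the difference in the gas phase serves as the estimate in the conductor-like model of acetonitrile, to within 0.7 kcal/mol eight times out of ten; the ranking is kept in 140 of 159 ranked pairs; a difference changes by 0.3 kcal/mol in the median, a reaction energy on its own shifts by 0.6 kcal/mol: at least twice as much; the counts compare one setting with the other and give no verdict on the continuum model.

This pair: a change of 0.2 kcal/mol in the difference, within the 0.7 kcal/mol that covers eight pairs in ten; in the gas phase as in the conductor-like model of acetonitrile, the lower reaction energy belongs to the methoxycarbonyl member.

How often such an estimate holds was counted on some computed cases of the class; for further cases it may hold less often.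

A basis as small as def2-SVP describes oxidised sulfur poorly. With the geometries unchanged, a better level, ωB97M-V/def2-TZVP, gives gas-phase reaction energies of +10.6 kcal/mol for the methoxycarbonyl member and +12.1 kcal/mol for the ethoxycarbonyl member.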